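Start with what hangs on the atoms that react. In the diazo ester `CC(C)(C)OC(=O)[CH:3]=[N+:9]=[N-:2]` the ester group sits directly on C3, the carbon end of the chain C3, N9, N2, and N2 at the other end bears no group. In the alkyne `c1coc([C:4]#[CH:6])n1` the oxazole ring sits on C4 of the triple bond, and C6 at the other end carries a hydrogen.

Each end of the diazo chain has to find one end of the triple bond, and the two partners can meet in two ways. Both ways close a ring of five atoms. On the path called substituted carbon at carbon, drawn as `CC(C)(C)OC(=O)[CH:3]=[N+:9]=[N-:2].c1coc([C:4]#[CH:6])n1>>CC(C)(C)OC(=O)[C@H:3]1[N:9]=[N:2][CH:6]=[C:4]1c1ncco1`, C3-C4 and N2-C6 form: the two carbons that carry groups become neighbours, and C6 with its hydrogen ends up on N2. On the path called substituted carbon at nitrogen, drawn as `CC(C)(C)OC(=O)[CH:3]=[N+:9]=[N-:2].c1coc([C:4]#[CH:6])n1>>CC(C)(C)OC(=O)[C@H:3]1[N:9]=[N:2][C:4](c2ncco2)=[CH:6]1`, C3-C6 and N2-C4 form: the carbon with the oxazole ring lands on N2, and the ester carbon bonds to the carbon with the hydrogen. On either path C3-N9 drops to a single bond and the triple bond between C4 and C6 drops to a double bond.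

The forecaster reasoned that C3 would be the nucleophilic end of the diazo compound. It reasoned that the electron-poor oxazole ring would pull density out of the triple bond and would leave C6 as the carbon open to attack. It thought that bonding C3 to C6 would also keep the ester and the ring apart. The forecaster expected that the substituted carbon at nitrogen path would have the lower barrier.

Unless the sentence names something else, read every energy as electronic energy at ωB97M-V/def2-TZVP on geometries from B3LYP-D3(BJ)/def2-SVP in the gas phase and every barrier as measured from the separated molecules. The blind forecast that the substituted carbon at nitrogen path would have the lower barrier does not hold: the barrier in electronic energy above the separated molecules at ωB97M-V/def2-TZVP//B3LYP-D3(BJ)/def2-SVP in the gas phase on the substituted carbon at carbon path, 16.1 kcal/mol, and that on the substituted carbon at nitrogen path, 17.1 kcal/mol, are about the same.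

Next, what the two transition states look like. Bond orders are Wiberg bond orders in the IAO basis and charges are IAO charges, at B3LYP-D3(BJ)/def2-SVP. Both are s-trans at the ester carbonyl on C3, and in both the reacting atoms form a ring of five. The transition state is early in both paths.

Now the new bonds themselves. C3-C4 has covered 29% of the way to its product bond order at the transition state of the substituted carbon at carbon path, and N2-C6 has covered 29% of the way to its product bond order. Turning to the other orientation, C3-C6 has covered 38% of the way to its product bond order at the transition state of the substituted carbon at nitrogen path, and N2-C4 has covered 21% of the way to its product bond order. Setting that pair side by side, at the transition state of the substituted carbon at nitrogen path, C3-C6 is further along than N2-C4.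

What about the charges on the reacting atoms? At the diazo end, the two paths are about the same in the charge on C3 and the charge on N2, all at the transition state. For the two alkyne carbons, the calculation has a charge of -0.07 e on C4 at the transition state of the substituted carbon at carbon path and a charge of -0.19 e on C6. With the partners turned round, these carbons show a charge of -0.08 e on C4 at the transition state of the substituted carbon at nitrogen path and a charge of -0.18 e on C6.

Back to the two barriers, read side by side. The barrier in electronic energy above the separated molecules at ωB97M-V/def2-TZVP//B3LYP-D3(BJ)/def2-SVP in the gas phase of the substituted carbon at nitrogen path and that of the substituted carbon at carbon path lie 1.0 kcal/mol apart, which counts as about the same. The substituted carbon at carbon path and the substituted carbon at nitrogen path lie too close to name a winner. A second pair of barrier values stands beside these: the barrier in electronic energy above the separated molecules at B3LYP-D3(BJ)/def2-SVP in the gas phase on the substituted carbon at carbon path, 11.8 kcal/mol, and that on the substituted carbon at nitrogen path, 12.6 kcal/mol, are about the same.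

Last come the two products, `CC(C)(C)OC(=O)[C@H]1N=NC=C1c1ncco1` and `CC(C)(C)OC(=O)[C@@H]1C=C(c2ncco2)N=N1`, for which the reaction energy in electronic energy between the separate, relaxed molecules of the two sides at ωB97M-V/def2-TZVP//B3LYP-D3(BJ)/def2-SVP in the gas phase on the substituted carbon at carbon path, -53.2 kcal/mol, is lower than that on the substituted carbon at nitrogen path, -50.9 kcal/mol.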